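The same two molecules, `CC(=O)OCC[C:6]#[CH:9]` and `C[S:2][OH:1]`, stand at the start of two rival paths, and the fork lies in which carbon of the triple bond takes sulfur and which takes hydrogen. In the first molecule, C9 is the terminal carbon and bears one hydrogen, and C6 bears the two-carbon chain that leads to the ester group. In the second, S2 carries a methyl group and O1, and O1 carries H1. On the sulfur at less substituted carbon path, drawn as `CC(=O)OCC[C:6]#[CH:9].C[S:2][OH:1]>>CC(=O)OCC/[CH:6]=[CH:9]/[S@:2](C)=[O:1]`, C9-S2 forms, C6-H1 forms and O1-H1 breaks. On the sulfur at more substituted carbon path, drawn as `CC(=O)OCC[C:6]#[CH:9].C[S:2][OH:1]>>CC(=O)OCC[C:6](=[CH2:9])[S@:2](C)=[O:1]`, C6-S2 forms, C9-H1 forms and O1-H1 breaks. The two products differ in their substitution: one has sulfur on the terminal carbon of the new double bond, and the other has sulfur on the carbon that bears the chain, with C9 as a methylene end. In both drawings C6 and C9 are joined by a triple bond on the left and a double bond on the right, and S2 bears O1 as a double bond on the right.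

Three questions stand open. What happens to the new bonds on the way to each transition state? What barrier does each path have? What sets the two transition states apart?

By bond order is meant the Wiberg bond order in the IAO basis, at B3LYP-D3(BJ)/def2-SVP. The sulfur-carbon bond and the carbon-hydrogen bond are the two to watch on each path. For the terminal carbon, C9-S2 has covered 48% of the way to its product bond order at the transition state of the sulfur at less substituted carbon path, and C6-H1 has covered 34% of the way to its product bond order. For the carbon that bears the chain as the sulfur site, C6-S2 has covered 46% of the way to its product bond order at the transition state of the sulfur at more substituted carbon path, and C9-H1 has covered 37% of the way to its product bond order.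

The height of each saddle point comes next, and the energies need a convention: unless something else is named, an energy here is an electronic energy at ωB97M-V/def2-TZVP on geometries from B3LYP-D3(BJ)/def2-SVP in the gas phase and a barrier is counted from the separated molecules. Each path has its barrier in the following statement, which sets the two side by side. From the sulfur at less substituted carbon path to the sulfur at more substituted carbon path the barrier in electronic energy above the separated molecules at ωB97M-V/def2-TZVP//B3LYP-D3(BJ)/def2-SVP in the gas phase goes down by 2.3 kcal/mol, from 15.0 kcal/mol to 12.7 kcal/mol. The sulfur at more substituted carbon path is favoured over the sulfur at less substituted carbon path, of the paths computed.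

What sets the two transition states apart? Placed side by side, the two paths are about the same in the mean share of their change in bond order that the three forming and breaking bonds have made, the share of its change in bond order that O1-H1 has made and the synchronicity, all at the transition state. The hydrogen H1 travels from O1 to C6 on one path and from O1 to C9 on the other, and each transfer can be read on its own. At the transition state of the sulfur at less substituted carbon path, O1-H1 and C6-H1 are about equally far along. On the rival path, O1-H1 and C9-H1 are about equally far along at the transition state of the sulfur at more substituted carbon path. What of the product side of the two paths? The calculation has the reaction energy in electronic energy between the separate, relaxed molecules of the two sides at ωB97M-V/def2-TZVP//B3LYP-D3(BJ)/def2-SVP in the gas phase on the sulfur at less substituted carbon path, -30.7 kcal/mol, and that on the sulfur at more substituted carbon path, -31.6 kcal/mol, are about the same. A final comparison takes the barriers at the level of the geometries: the barrier in electronic energy above the separated molecules at B3LYP-D3(BJ)/def2-SVP in the gas phase on the sulfur at less substituted carbon path, 7.8 kcal/mol, and that on the sulfur at more substituted carbon path, 7.0 kcal/mol, are about the same.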